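Let us begin with what the forecaster could see, and what not. On the board it had the two drawn molecules, the list of bonds that change, the anti arrangement, the level and the medium; no length, no energy and no bond order from the calculation. For our own bookkeeping, partner A is `C[O-:4]`, which bears O4, and partner B is `[CH3:8][CH2:5][Br:9]`, which bears H8, C5, C8 and Br9. The whole reaction reads `C[O-:4].[CH3:8][CH2:5][Br:9]>>C[OH:4].[CH2:8]=[CH2:5].[Br-:9]`. From the drawing alone we can say this: O4 carries the formal negative charge, H8 sits on C8, and Br9 sits on the neighbouring carbon C5. O4-H8 forms, H8-C8 breaks, C5-Br9 breaks, and the products are `CO`, `C=C` and `[Br-]`.

Now the reasoning. The forecaster reasoned that neither carbon carries a substituent that could stabilise charge. It reasoned that the base is small and strong and that a polar aprotic medium would leave its reactivity undamped. The forecaster thought that nothing at C5 would help to push the bromide out, so the removal of the proton should run somewhat ahead of the departure of the leaving group. The forecaster concluded that the transition state would be central. For the lengths it expected the bond from H8 to C8 to be clearly stretched beyond its resting value, and it expected the new bond from O4 to H8 to be still long against a hydroxyl bond at rest. For the barrier the forecaster argued that the complex of the two partners would already be stabilised by the anion leaning on the hydrogens, so the climb from it should be moderate. It thought that the strong base and the good leaving group would keep that climb within the usual range for a primary elimination.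

We turn to the optimised saddle point, geometry before anything else. Its skeleton has an angle O4-H8-C8 of 179° at the transition state and an angle H8-C8-C5-Br9 of 180° at the transition state. For the proton on its way to oxygen, the calculation finds O4-H8 measuring 1.47 Å at the transition state, against O4-H8 measuring 0.97 Å at the product end of the path. On that distance, the blind forecast of 1.30 Å for O4-H8 at the transition state was 0.17 Å too short. The bond that the proton leaves starts with H8-C8 measuring 1.11 Å at the reactant end of the path, and the saddle point has H8-C8 measuring 1.23 Å at the transition state. The forecast of 1.35 Å for H8-C8 was 0.12 Å too long, which counts as a hit. The leaving group goes from C5-Br9 measuring 2.01 Å at the reactant end of the path to C5-Br9 measuring 2.34 Å at the transition state.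

How far have the bonds come? A word on the bookkeeping: the bond orders are of Wiberg's kind, in the IAO basis and the charges are IAO charges, at B3LYP-D3(BJ)/ma-def2-SVP (with p functions on hydrogen). In these terms O4-H8 stands at 27% of its change in bond order at the transition state, H8-C8 stands at 30% of its change in bond order and C5-Br9 stands at 39% of its change in bond order. By this measure the departure of the bromide leads, so the guess that the removal of the proton would run ahead does not hold. Between the two carbons we read a C8-C5 bond order of 1.25. Over the set, on average the three forming and breaking bonds stand at 32% of their change in bond order, with a synchronicity of 0.89 at the transition state. As to where the saddle point lies along the path, the blind forecast that the transition state would be central does not hold: the saddle point is early.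

That leaves the energies, and their convention comes along with them: barriers are counted from the complex of the two partners; the geometries were optimised in that medium too; unless something else is named they are given in electronic energy, in a conductor-like polarizable continuum model of acetonitrile, at ωB97X-D/def2-TZVP//B3LYP-D3(BJ)/ma-def2-SVP (with p functions on hydrogen). Between the ends of the path the computation returns a reaction energy of -38.1 kcal/mol in electronic energy between the minima at the two ends of the path at ωB97X-D/def2-TZVP//B3LYP-D3(BJ)/ma-def2-SVP (with p functions on hydrogen) in a conductor-like polarizable continuum model of acetonitrile. The climb itself comes out as a barrier in electronic energy above the complex of the two partners at ωB97X-D/def2-TZVP//B3LYP-D3(BJ)/ma-def2-SVP (with p functions on hydrogen) in a conductor-like polarizable continuum model of acetonitrile that comes to 9.6 kcal/mol. Set against this number, the blind forecast of 18.0 kcal/mol for the barrier in electronic energy above the complex of the two partners at ωB97X-D/def2-TZVP//B3LYP-D3(BJ)/ma-def2-SVP (with p functions on hydrogen) in a conductor-like polarizable continuum model of acetonitrile was 8.4 kcal/mol too high.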